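Partner A is `[CH2:8]=[N+:9](C)[N-:6]C(=O)C(F)(F)F`, which bears N6, C8 and N9, and partner B is `[CH:3]#[C:1]Cl`, which bears C1 and C3. In partner A the anionic N6 carries a trifluoroacetyl group and is bonded to the cationic N9, which bears a methyl group and a double bond to the methylene carbon C8. In partner B the triple bond joins C1, which holds the chlorine, to C3, which holds a hydrogen. The product `C[N:9]1[CH2:8][C:1](Cl)=[CH:3][N:6]1C(=O)C(F)(F)F` contains a five-membered ring. To reach it, C8-C1 forms and N6-C3 forms, while C8-N9 drops to a single bond and the triple bond becomes the ring's double bond. The chlorine therefore ends up next to the former methylene carbon, and the acylated nitrogen next to the hydrogen-bearing carbon.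

Does the ring close in one event, or does an intermediate intervene? In the calculation, the path has a single stage. How close have the two ends come at the top of that path? The optimised saddle point has C8-C1 at 2.22 Å and N6-C3 at 2.34 Å at the transition state, to be set against C8-C1 measuring 1.51 Å at the product end of the path and N6-C3 measuring 1.41 Å. How much bonding do these distances carry? For this question the bond orders are of Wiberg's kind, in the IAO basis, at B3LYP-D3(BJ)/def2-SVP. On that scale the bond order of N6-C3 at the transition state, 0.23, is smaller than that of C8-C1, 0.30, and the two forming bonds have made 25% of their change in bond order on average at the transition state. The old multiple bonds show a C8-N9 bond order of 1.45 and a C1-C3 bond order of 2.50. As for its place between the two ends, the transition state is early.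

Which partner offers its filled orbital to the other? From the frontier orbital energies, the gap from the HOMO of partner B to the LUMO of partner A at B3LYP-D3(BJ)/def2-SVP, 5.2 eV, is smaller than the gap from the HOMO of partner A to the LUMO of partner B at B3LYP-D3(BJ)/def2-SVP, 7.7 eV.

What remains is the height of the climb and the depth of the product. For the energies, the level is ωB97X-D/def2-TZVP//B3LYP-D3(BJ)/def2-SVP in the gas phase and the energies are given in enthalpy, unless something else is named; a barrier is counted from the complex of the two partners. What does it cost to bend each partner into its shape at the saddle point? The decomposition shows that the 12.7 kcal/mol of electronic energy to distort partner A, the 9.8 kcal/mol of electronic energy to distort partner B and the electronic interaction energy of -15.0 kcal/mol between them add up to the barrier of 7.5 kcal/mol in electronic energy above the separated molecules at B3LYP-D3(BJ)/def2-SVP in the gas phase. The computed profile has a 15.0 kcal/mol barrier in enthalpy above the complex of the two partners at ωB97X-D/def2-TZVP//B3LYP-D3(BJ)/def2-SVP in the gas phase. The ring closure ends with a -60.4 kcal/mol reaction energy in enthalpy between the minima at the two ends of the path at ωB97X-D/def2-TZVP//B3LYP-D3(BJ)/def2-SVP in the gas phase.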